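Look at the reactants as drawn, `C=[C:7](C)[N:5]=[C:3]=[NH:2]` and `[H][H]`. What sits on the reacting atoms? C7 is the inner carbon of an isopropenyl group: it carries a methyl group, a double bond to a methylene end, and a bond to N5. N5 is doubly bonded to C3, and C3 is doubly bonded to N2, which bears one hydrogen. The second reactant is dihydrogen, Ha and Hb.

Now compare the product, `C=[C:7](C)/[C:3]([NH2:2])=[N:5]/[H]`. Which bonds differ? C3-C7 forms, N5-Ha forms and N2-Hb forms. C7-N5 breaks and Ha-Hb breaks. C3-N2 drops to a single bond. So the isopropenyl group changes its seat from nitrogen to the middle carbon, and each nitrogen takes one hydrogen. The reacting atoms form a ring of six atoms at the saddle point.

What would you expect with no computer at hand? The forecaster reasoned that a shift of the alkenyl carbon from nitrogen to carbon and the splitting of a very strong bond between two hydrogens, with no catalyst to help, should be costly. It reasoned that the stable conjugated product would ease the barrier only slightly. The forecaster pictured a saddle point shaped by the heavy-atom shift, with C7 bridging N5 and C3. It argued that N5 would gain lone-pair character as it loses C7, and that only this would let N5 attack dihydrogen. The forecaster therefore expected C3-C7 to be partly made and stretched beyond its product length, and expected Ha to be still rather distant from N5.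

The energies are electronic energies at B3LYP-D3/TZVP in the gas phase, each side as the set optimised it, each molecule on its own: the energies and the saddle point come from the RGD1 data set, which assigned the saddle point to this reaction with a trained classifier and reports no path followed from it at a DFT level. Ours are the bond orders (Wiberg, IAO basis) and the IAO charges, at B3LYP-D3(BJ)/def2-SVP on the set's geometries.

How do the bonds stand at the saddle point? The optimised structure has lengths of 1.55 Å for C3-C7 and 1.53 Å for N5-Ha and 2.11 Å for N2-Hb and 2.11 Å for C7-N5 and 0.80 Å for Ha-Hb at the transition state. For the carbon-carbon distance, the forecast of 1.75 Å for C3-C7 is 0.20 Å longer than the calculated value. The forecast of 1.55 Å for N5-Ha is 0.02 Å longer than the calculated value and counts as a hit.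

How far has each bond come? On the heavy atoms: C3-C7 has made 85% of its change in bond order, and C7-N5 has made 81% of its change in bond order. On the hydrogens you find that Ha-Hb has made 29% of its change in bond order, N5-Ha has made 27% of its change in bond order, and N2-Hb has made 11% of its change in bond order. Setting the new carbon-carbon bond beside the new bond from N5 to hydrogen, the blind forecast that C3-C7 would be further along than N5-Ha at the transition state holds: C3-C7 is further along than N5-Ha at the transition state. Where does that leave the saddle point as a whole? The several forming and breaking bonds have made 47% of their change in bond order on average at the transition state, and this is a central transition state.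

How high is the climb? The calculation finds a 72.6 kcal/mol barrier above the separate reactants. As to that height, the blind forecast of 95.0 kcal/mol for the barrier lies 22.4 kcal/mol over the calculated value. The two sides compare with a reaction energy of -33.5 kcal/mol. The way back faces a reverse barrier of 106.2 kcal/mol above the product.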